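A methyl group and a formyl group are the substituents in the step `C[c:5]1o[c:1](C=O)[cH:4][cH:2]1>>C[C:5]12O[C:1]1(C=O)[CH:4]=[CH:2]2`: the methyl group stands on C5, the formyl group on C1, and both carbons flank the ring oxygen of the furan. In this step, as in every member of its class, a carbon-carbon bond forms, an aromatic carbon-carbon bond becomes a double bond, two aromatic carbon-carbon bonds become single bonds and two aromatic carbon-oxygen bonds become single bonds; the members are steps that start from one molecule, all from a public data set and recomputed here. Membership goes by the changing bonds and by which of them share an atom, not by what else the molecule bears; the largest member has 10 non-hydrogen atoms.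

What is the reactant? It is a furan with five ring atoms: the oxygen, then C1, C4, C2 and C5 in turn. C4 and C2 each carry one hydrogen and lie between the two substituted carbons, C4 joined to C1 and C2 joined to C5. The formyl carbon is attached directly to C1.

Which bonds change? C1-C5 forms, a new bond across the ring. C1-C4 drops to a single bond, C5-C2 drops to a single bond, and C4-C2 rises to a double bond.

What is new in the product `C[C:5]12[CH:2]=[CH:4][C:1]1(C=O)O2`? Two rings share the C1-C5 bond: a three-membered ring of C1, C5 and the oxygen, and a four-membered ring of C1, C4, C2 and C5 that holds the carbon-carbon double bond. C1 now bears the formyl group, the oxygen, C4 and C5; C5 bears the methyl group, the oxygen, C1 and C2.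

Both barriers are electronic energies in the gas phase, counted from the minimum at the reactant end of the path, on geometries from B3LYP-D3(BJ)/def2-SVP. This step's barrier reads 98.8 kcal/mol at B3LYP-D3(BJ)/def2-SVP and 95.3 kcal/mol at ωB97M-V/def2-TZVP, a move by -3.5 kcal/mol. Over 61 steps of the class, computed alike, that change has a median of -2.3 kcal/mol; its middle eight tenths run from -3.2 kcal/mol to -1.2 kcal/mol: this step lies under the lower end of that span. Add the class's median to a barrier at B3LYP-D3(BJ)/def2-SVP: in eight of ten or more of these steps the sum lay within 1.1 kcal/mol of the barrier at ωB97M-V/def2-TZVP; on a next step of the class allow for as much. If nothing is added, this step's barrier at B3LYP-D3(BJ)/def2-SVP is 3.5 kcal/mol off the one at ωB97M-V/def2-TZVP; once the median is added the distance is 1.2 kcal/mol (the sum: 96.5 kcal/mol): outside the allowance. The 61 steps counted include this step.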